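`CCC(=O)c1cc[c:8]([O:6][C:5](SC)=[S:3])cc1>>CCC(=O)c1cc[c:8]([S:3][C:5](SC)=[O:6])cc1`

`CS[C:5](=[S:3])[O:6][c:8]1ccccc1>>CS[C:5]([S:3][c:8]1ccccc1)=[O:6]`

As drawn, from left to right, either reaction is a 1,3 shift of an aryl group from oxygen to sulfur in O-aryl thiono compounds.

The single change between the two structures lies on the benzene ring: the propanoyl member carries a propanoyl group at the position para to C8, and the hydrogen member carries a hydrogen atom there. C8 is the ring carbon at which the reaction takes place. The varied group therefore sits on none of the atoms that gain or lose a bond and on no atom next to one; it lies further off, across the ring, joined to it through its carbonyl carbon.

The rest of the two starting molecules is the same. C8 is bonded to the oxygen O6, O6 is bonded to C5, and C5 carries a double bond to the sulfur S3 and a single bond to a methylsulfanyl group. In both reactions C8-S3 forms and C8-O6 breaks. Within the chain between these two bonds, O6-C5 rises to a double bond and C5-S3 drops to a single bond. The methylsulfanyl group stays on C5.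

Each product has its ring bonded to S3, and C5 is now a carbonyl carbon bearing O6 as the carbonyl oxygen and two sulfur atoms. In the product of the propanoyl member, the propanoyl group stands para to C8, as it did in the starting molecule. In the product of the hydrogen member, the ring is a plain phenyl group on S3.

The zero of both barriers is the reactant at its lowest located minimum; both kinds of energy are computed on one set of geometries, optimised at B3LYP-D3(BJ)/def2-SVP, with the harmonic frequencies from there; no lower barrier is named where the two lie within 1.0 kcal/mol; the numbers compared are barriers at B3LYP-D3(BJ)/def2-SVP in the gas phase; for the free energies every molecule counts as an ideal gas at 1 atm and 298.15 K.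

In electronic energy the calculation gives 38.5 kcal/mol for the propanoyl member and 40.4 kcal/mol for the hydrogen member, a gap of 1.9 kcal/mol with the propanoyl member as the lower.

In free energy the barrier is 38.8 kcal/mol for the propanoyl member and 39.5 kcal/mol for the hydrogen member: the two lie 0.7 kcal/mol apart, too close to call.

From electronic energy to free energy the propanoyl member's barrier moves by +0.3 kcal/mol and the hydrogen member's by -0.9 kcal/mol: the gap (the hydrogen member's barrier less the propanoyl member's) goes from +1.9 kcal/mol to +0.7 kcal/mol and so moves by 1.2 kcal/mol.

Across 160 counted pairs of 145 reactions in this class, the median size of a barrier's move is 1.4 kcal/mol, that of a gap's move 0.3 kcal/mol; 0.5 kcal/mol or less is the move of eight gaps in ten; of the 41 pairs with a called gap in electronic energy the order is the same in free energy for 29, the other way round for none and too close to call for 12; this pair is one of those counted.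

When a further pair of the class is taken up, the gap in free energy is estimated as the gap in electronic energy, plus or minus 0.5 kcal/mol in eight cases of ten; against a gap's 0.3 kcal/mol, a barrier's own median move is 1.4 kcal/mol: twice as much or more; none of these numbers says how accurate the harmonic treatment is.

With 1.2 kcal/mol, the move of this pair's gap lies beyond the allowance of 0.5 kcal/mol; the propanoyl member has the lower barrier in electronic energy; in free energy the two are too close to call.

How often such an estimate holds was counted on some computed cases of the class; for further cases it may hold less often.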